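In `O=C1CCC[CH:4]=[C:9]1Cl` the ring carbon C9 carries a chlorine atom and stands next to the ketone carbonyl, while C4, at the other end of the double bond, carries one hydrogen. In `FC(F)(F)[C:2](=[O:8])[O:6][OH:5]` the carbon C2 carries a trifluoromethyl group, the doubly bonded O8 and the oxygen O6, and O6 leads through O5 to H5. The whole step is drawn as `O=C1CCC[CH:4]=[C:9]1Cl.FC(F)(F)[C:2](=[O:8])[O:6][OH:5]>>O=C1CCC[C@@H:4]2[C@@:9]1(Cl)[O:5]2.FC(F)(F)[C:2]([OH:8])=[O:6]`. The step drawn here, read from left to right, is an epoxidation of an alkene by a peracid (the Prilezhaev reaction). C4-O5 and C9-O5 form, O5-O6 and O5-H5 break, and H5-O8 forms in the same step. C4-C9 drops to a single bond, C2-O8 drops to a single bond, and O6-C2 rises to a double bond.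

The forecaster reasoned that the ketone carbonyl and the chlorine would draw electron density from the double bond and would hamper an electrophilic attack. That alone should put the barrier well above that of an ordinary alkene. The trifluoromethyl group was thought to make the peroxide oxygen more electrophilic and the departing fragment a better leaving group. That should lower the barrier somewhat. For the overall step the forecaster reasoned that exchanging a carbon-carbon pi bond and a weak peroxide bond for two carbon-oxygen sigma bonds would release a great deal of energy. The three-membered ring and the lost conjugation of the enone should take back part of that gain. The carbonyl and the chlorine beside the new epoxide should make the release a little smaller than for a simple alkene.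

The setting, unless another is named: electronic energy, ωB97M-V/def2-TZVP//B3LYP-D3(BJ)/def2-SVP, the gas phase, with a barrier measured from the separated molecules. The calculation finds a 21.0 kcal/mol barrier at ωB97M-V/def2-TZVP//B3LYP-D3(BJ)/def2-SVP in the gas phase, in electronic energy, above the separated molecules. The blind forecast of 20.0 kcal/mol for the barrier in electronic energy above the separated molecules at ωB97M-V/def2-TZVP//B3LYP-D3(BJ)/def2-SVP in the gas phase was 1.0 kcal/mol too low, which counts as a hit.

The same geometries can be passed to other levels: the barrier in electronic energy above the separated molecules in the gas phase, always with the saddle point and the minima on both sides as optimised at B3LYP-D3(BJ)/def2-SVP, comes to 8.1 kcal/mol at B3LYP-D3(BJ)/def2-SVP, 21.6 kcal/mol at M06-2X/6-311+G(d,p), 21.3 kcal/mol at ωB97X-D/def2-TZVP and 21.0 kcal/mol at ωB97M-V/def2-TZVP. Those geometries come from the first level in that series. With B3LYP-D3(BJ)/def2-SVP as the reference, M06-2X/6-311+G(d,p)//B3LYP-D3(BJ)/def2-SVP gives a barrier, counted from the separated molecules, that is 13.5 kcal/mol higher, in electronic energy in the gas phase. In the same comparison, with B3LYP-D3(BJ)/def2-SVP as the reference, ωB97X-D/def2-TZVP//B3LYP-D3(BJ)/def2-SVP gives a barrier, counted from the separated molecules, that is 13.2 kcal/mol higher, in electronic energy in the gas phase.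

The medium is the last variation. Acetonitrile gives one pair of values: at B3LYP-D3(BJ)/def2-SVP, in electronic energy, a conductor-like polarizable continuum model of acetonitrile in place of the gas phase moves the barrier, counted from the separated molecules, by 0.1 kcal/mol: the two values count as about the same; at B3LYP-D3(BJ)/def2-SVP, in electronic energy, the SMD (solvation model based on density) continuum model of acetonitrile in place of the gas phase moves the barrier, counted from the separated molecules, by 0.1 kcal/mol: the two values count as about the same. Toluene gives the other pair: at B3LYP-D3(BJ)/def2-SVP, in electronic energy, a conductor-like polarizable continuum model of toluene in place of the gas phase moves the barrier, counted from the separated molecules, by 0.0 kcal/mol: the two values count as about the same; at B3LYP-D3(BJ)/def2-SVP, in electronic energy, the SMD (solvation model based on density) continuum model of toluene in place of the gas phase moves the barrier, counted from the separated molecules, by 0.5 kcal/mol: the two values count as about the same.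

What remains is where the step leads. The path ends with a -54.1 kcal/mol reaction energy at ωB97M-V/def2-TZVP//B3LYP-D3(BJ)/def2-SVP in the gas phase, in electronic energy, between the minima at the two ends of the path. Its minima also show a -52.9 kcal/mol reaction energy at B3LYP-D3(BJ)/def2-SVP in the gas phase, in electronic energy, between the minima at the two ends of the path. The separate molecules give a -51.2 kcal/mol reaction energy at ωB97M-V/def2-TZVP//B3LYP-D3(BJ)/def2-SVP in the gas phase, in electronic energy, between the separate, relaxed molecules of the two sides. The blind forecast of -50.0 kcal/mol for the reaction energy in electronic energy between the separate, relaxed molecules of the two sides at ωB97M-V/def2-TZVP//B3LYP-D3(BJ)/def2-SVP in the gas phase was 1.2 kcal/mol too high, which counts as a hit.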